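A: All the forecaster had was the drawn structures and the list of bonds that change; no number of the calculation reached it. The step as drawn is `COC(=O)[C:3]1=[C:8](c2ccccn2)[C@H:7]2O[C@@H:6]1[CH:9]=[CH:2]2>>COC(=O)[C:3]#[C:8]c1ccccn1.o1[cH:7][cH:2][cH:9][cH:6]1`.

B: What can be read off that drawing alone?

A: The reactant has a six-membered carbon ring bridged by one oxygen. The oxygen links C6 and C7. C3 and C8 share a double bond, and so do C2 and C9. C3 carries the ester group and C8 carries the pyridyl ring. Two bonds break, C7-C8 and C6-C3. C6, C9, C2, C7 and the oxygen then remain as the furan ring, and C3 and C8 leave as the alkyne.

The step drawn here, read from left to right, is a retro-Diels-Alder loss of an alkyne from a 7-oxanorbornadiene to a furan.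

B: Where did the forecaster place the transition state on the path?

A: The forecaster reasoned that the step would be strongly exothermic, with the bridged bicycle opening and the furan ring regained. The forecaster judged that the ester and pyridyl groups would stabilise the developing triple bond. It concluded that the transition state would be early.

B: And the two breaking bonds?

A: It expected both to be stretched only moderately. The forecaster reasoned that the ester on C3 would delocalise the developing pi density better than the pyridyl on C8, so C6-C3 should be longer than C7-C8.

B: How did it approach the barrier?

A: The forecaster thought the oxygen bridge would make this adduct prone to cycloreversion. It reasoned that the entropy of fragmentation would pull the free-energy barrier under the enthalpic one. Both points should keep the barrier within reach of moderate heating.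

B: Then to the calculation. Take C7-C8.

A: The optimised structures give C7-C8 measuring 1.56 Å at the reactant end of the path, then C7-C8 measuring 2.19 Å at the transition state. The forecast of 2.15 Å for C7-C8 is 0.04 Å shorter than the calculated value and counts as a hit.

B: Now C6-C3.

A: The same path has C6-C3 measuring 1.56 Å at the reactant end of the path, then C6-C3 measuring 2.21 Å at the transition state. The forecast of 2.25 Å for C6-C3 is 0.04 Å longer than the calculated value and counts as a hit.

B: How do the two compare directly?

A: C7-C8 at the transition state, 2.19 Å, and C6-C3, 2.21 Å, are about the same.

B: Lengths are one measure. How far have those bonds come in electronic terms?

A: Bond orders are Wiberg bond orders in the IAO basis and charges are IAO charges, at B3LYP-D3(BJ)/def2-SVP. The two breaking bonds show C7-C8 with a bond order of 0.34 at the transition state and C6-C3 with a bond order of 0.34. On average the two breaking bonds stand at 64% of their change in bond order. The blind forecast that the transition state would be early does not hold: this is a late transition state.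

B: What about the bonds of the two fragments?

A: The alkyne has C3-C8 with a bond order of 2.25 at the transition state. The furan ring has C7-C2 with a bond order of 1.33, C9-C6 with a bond order of 1.34 and C2-C9 with a bond order of 1.52.

B: Does either breaking bond run ahead of the other?

A: C6-C3 and C7-C8 are about equally far along at the transition state, with a synchronicity of 0.99 at the transition state. The saddle point carries a single imaginary frequency of 401i cm-1, and of the stretching of the two breaking bonds in the imaginary mode, C7-C8 makes up 50%. The path has a single stage.

B: That leaves the energies. Where do the two ends of the path stand?

A: Barriers are counted from the minimum at the reactant end of the path; unless something else is named they are given in free energy (harmonic, 1 M), in the gas phase, at ωB97M-V/def2-TZVP//B3LYP-D3(BJ)/def2-SVP. The calculation places the products at a reaction energy of 11.8 kcal/mol in free energy (harmonic, 1 M) between the minima at the two ends of the path at ωB97M-V/def2-TZVP//B3LYP-D3(BJ)/def2-SVP in the gas phase. The blind forecast of a strongly exothermic step does not hold at this level: between these minima the step is uphill.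

B: And how high is the climb to the saddle point?

A: The computed profile has a barrier in free energy (harmonic, 1 M) above the minimum at the reactant end of the path at ωB97M-V/def2-TZVP//B3LYP-D3(BJ)/def2-SVP in the gas phase that comes to 37.8 kcal/mol. The blind forecast of 26.0 kcal/mol for the barrier in free energy (harmonic, 1 M) above the minimum at the reactant end of the path at ωB97M-V/def2-TZVP//B3LYP-D3(BJ)/def2-SVP in the gas phase lies 11.8 kcal/mol under the calculated value.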